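Start with the groups: in `C[C@:6]12[C@@H](C(F)(F)F)[C@H](C=O)[C@H:9]([N:3]=[N:7]1)[N:5]=[N:8]2>>C[C:6]1=[N:7][N:3]=[CH:9][C@@H](C=O)[C@@H]1C(F)(F)F.[N:5]#[N:8]`, C6 carries a methyl group and C9 carries a hydrogen atom. The carbon next to C6 bears the trifluoromethyl group, the carbon next to C9 bears the formyl group, and these two carbons are bonded to each other. Those two groups therefore stand one bond away from the labelled carbons, and they stay on their carbons on both sides of the arrow. C6 and C9 are joined by three bridges of two atoms each: the carbon pair just named, the pair N7 and N3 joined by a double bond, and the pair N8 and N5 joined by a double bond. Any two of these bridges close a six-membered ring, so the reactant contains three such rings, all sharing C6 and C9.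

The product side has one ring, `C[C:6]1=[N:7][N:3]=[CH:9][C@@H](C=O)[C@@H]1C(F)(F)F`, and dinitrogen, `[N:5]#[N:8]`. N8 and N5 leave as that dinitrogen, so C6-N8 and N5-C9 are the two bonds that break. What remains is a six-membered ring of C6, N7, N3, C9 and the two carbons bearing the formyl and trifluoromethyl groups. The chain C6, N7, N3, C9 carries a double bond in its middle in the reactant, and in the product it carries double bonds at its two ends and a single bond in its middle. How high is the barrier of this step?

No structure was relaxed in a solvent: each number there rests on single points at the gas-phase geometries and is set against the gas phase; energies are electronic, at B3LYP-D3(BJ)/def2-SVP, the barrier counted from the minimum at the reactant end of the path; 0.5 kcal/mol or less counts as about the same. The calculation finds a barrier of 9.1 kcal/mol in the gas phase for this step. The conductor-like model raises the barrier by 0.3 kcal/mol in acetonitrile and raises it by 0.2 kcal/mol in toluene: both count as about the same as in the gas phase. C6 and C9 each carry one of the two bonds that break. SMD raises the barrier by 0.7 kcal/mol in acetonitrile and raises it by 0.4 kcal/mol in toluene: the second counts as about the same as in the gas phase. In the dinitrogen as drawn, N8 and N5 are bonded to each other alone. The conductor-like model and SMD lie within 0.5 kcal/mol of each other in the barrier, for each solvent. Charges are IAO charges. The labelled atoms are the carbons C6 and C9 and the four nitrogens N3, N5, N7 and N8; at them C6-N8 and N5-C9 break, C6-N7 and C9-N3 each rise to a double bond, N8-N5 rises to a triple bond and N3-N7 drops to a single bond. The labelled atoms bear about as much charge, whatever its sign, at the transition state as at the reactant end of the path. Of every 100 steps computed alike whose labelled atoms bear about as much charge, signs aside, at the transition state, acetonitrile in the conductor-like model lowers the barrier in 51, leaves it about the same in 33 and raises it in 16: this step is one of the 33 with about the same barrier; in SMD acetonitrile raises this step's barrier.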